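The forecaster had the structures, the bonds that change, the level, the medium and the question. It could see no energy, no length, no bond order and no charge from the calculation.

The reaction as drawn is `C[N+:9](=[CH2:3])[N-:8]C(=O)C(F)(F)F.c1coc([C:5]#[CH:1])n1>>C[N:9]1[CH2:3][CH:1]=[C:5](c2ncco2)[N:8]1C(=O)C(F)(F)F`. The step drawn here, read from left to right, is a 1,3-dipolar cycloaddition of an azomethine imine to an alkyne. Partner A is `[CH2:3]=[N+:9](C)[N-:8]C(=O)C(F)(F)F`, which bears C3, N8 and N9, and partner B is `[CH:1]#[C:5]c1ncco1`, which bears C1 and C5.

In partner A, the cationic nitrogen N9 carries a methyl group and the methylene carbon C3, and it is joined to the anionic nitrogen N8, which carries the trifluoroacetyl group. In partner B, the triple bond runs from the terminal carbon C1 to C5, and C5 bears the oxazolyl ring at the ring carbon between oxygen and nitrogen. Two bonds form, C3-C1 and N8-C5. C3-N9 drops to a single bond, and C1-C5 drops from a triple to a double bond. The product is a five-membered ring that holds two adjacent nitrogens and one carbon-carbon double bond.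

From these structures the forecaster reasoned that the trifluoroacetyl group would pull the negative charge of N8 into its carbonyl. N8 should then be a poor nucleophile. The forecaster expected the same group to lower the empty orbital of the dipole and to make C3 strongly electrophilic. On partner B, the oxazolyl ring was thought to conjugate with the triple bond and to polarise it. C1 should then be the more nucleophilic end of the triple bond, and C5 should be stabilised by the ring next to it. The forecaster concluded that C1 would attack C3 ahead of N8 reaching C5. It expected C3-C1 to be the advanced bond at the transition state, and it expected N8-C5 to trail noticeably.

For the height of the barrier, the forecaster argued that the electron-poor dipole and the conjugated triple bond would match well in their orbitals. The forecaster expected some cost from the lost delocalisation in the dipole, and it judged that this cost would offset part of the orbital advantage. Finally the forecaster judged that one forming bond would be partial and the other slight at the transition state, and it concluded that the transition state would be central.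

Energies come next, and the level is ωB97M-V/def2-TZVP//B3LYP-D3(BJ)/def2-SVP in the gas phase, the energies are given in electronic energy and a barrier is counted from the separated molecules, unless something else is named. The step as drawn comes with a reaction energy of -60.9 kcal/mol in electronic energy between the separate, relaxed molecules of the two sides at ωB97M-V/def2-TZVP//B3LYP-D3(BJ)/def2-SVP in the gas phase. With the saddle point and the minima on both sides kept as optimised at B3LYP-D3(BJ)/def2-SVP, the barrier in electronic energy above the separated molecules in the gas phase comes to 4.4 kcal/mol at B3LYP-D3(BJ)/def2-SVP, 11.7 kcal/mol at B3LYP/6-31G(d), 10.5 kcal/mol at M06-2X/6-311+G(d,p), 13.0 kcal/mol at ωB97X-D/def2-TZVP and 12.3 kcal/mol at ωB97M-V/def2-TZVP. The blind forecast of 14.0 kcal/mol for the barrier in electronic energy above the separated molecules at ωB97M-V/def2-TZVP//B3LYP-D3(BJ)/def2-SVP in the gas phase proved 1.7 kcal/mol too high, which counts as a hit.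

Across the two partners, the gap from the HOMO of partner A to the LUMO of partner B at B3LYP-D3(BJ)/def2-SVP, 5.4 eV, is larger than the gap from the HOMO of partner B to the LUMO of partner A at B3LYP-D3(BJ)/def2-SVP, 4.4 eV. Shape change has its price on both partners: the electronic distortion energy of partner A at B3LYP-D3(BJ)/def2-SVP in the gas phase, 13.5 kcal/mol, is larger than that of partner B, 8.2 kcal/mol. Against this price stands an electronic interaction energy of -17.2 kcal/mol between the two distorted partners at the transition state at B3LYP-D3(BJ)/def2-SVP in the gas phase.

The optimised saddle point has C3-C1 at 2.08 Å at the transition state, and the path ends with C3-C1 at 1.51 Å at the product end of the path. The blind forecast of 2.15 Å for C3-C1 at the transition state proved 0.07 Å too long, which counts as a hit. The other forming bond stands at N8-C5 at 2.63 Å, and the path ends with N8-C5 at 1.42 Å at the product end of the path. The blind forecast of 2.45 Å for N8-C5 at the transition state proved 0.18 Å too short.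

For the electronic structure along the way, the charges are IAO charges and the bond orders are of Wiberg's kind, in the IAO basis, at B3LYP-D3(BJ)/def2-SVP. On C3 the path starts with -0.17 e on C3 at the reactant end of the path and reaches -0.13 e on C3 at the transition state. On N8 it starts with -0.37 e on N8 at the reactant end of the path and reaches -0.33 e on N8 at the transition state. On the triple bond, C1 starts with -0.18 e on C1 at the reactant end of the path and reaches -0.20 e on C1 at the transition state. Its neighbour C5 starts with -0.03 e on C5 at the reactant end of the path and reaches 0.01 e on C5 at the transition state. Between the partners the saddle point shows a net charge of -0.01 e on partner A at the transition state and a net charge of 0.01 e on partner B at the transition state.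

The forming bonds show a C3-C1 bond order of 0.38 at the transition state and an N8-C5 bond order of 0.14. Beside them stand a C3-N9 bond order of 1.40 and a C1-C5 bond order of 2.47. Along the path the bonds change in one stage, and along the path C3-C1 changes before N8-C5. Expressed as progress, C3-C1 has made 37% of its change in bond order at the transition state, and N8-C5 has made 13% of its change in bond order. The two forming bonds have made 25% of their change in bond order on average. On the look of the transition state as a whole, the blind forecast that the transition state would be central does not hold: the transition state is early.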